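Student: What changes, bond by bond, when this molecule closes its ring?

Tutor: Start from the step as drawn, `C[C:3](/[CH:8]=[N:4]/c1ccc(-c2ccncc2)cc1)=[N+:7]=[N-:5]>>C[c:3]1[cH:8][n:4](-c2ccc(-c3ccncc3)cc2)[n:5][n:7]1`. The step drawn here, read from left to right, is a ring closure of an alpha-diazoimine to a 1,2,3-triazole. On the left stands an open chain with two functional units side by side. C3 carries a methyl group and the diazo unit, in which the inner nitrogen N7 bears a formal positive charge and the terminal nitrogen N5 a formal negative charge. C8 carries one hydrogen and is the carbon of the imine. The imine nitrogen N4 carries the aryl group, a phenyl ring with a pyridine ring at its para position, joined through the carbon opposite the pyridine nitrogen. On the right stands a neutral triazole with no formal charges, its ring holding three nitrogens and two carbons. N4 and N5 are linked through C8, C3 and N7, a chain of four bonds, so one new bond between them closes a ring of five atoms. That new bond is N4-N5. It gives N5 a second bonded neighbour and N4 a third. No atom leaves the molecule, and no link between two atoms is gone. Written with alternating bonds in the ring, C8-C3 rises to a double bond, and N4-C8 and C3-N7 each drop to a single bond.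

A single level serves throughout, B3LYP-D3(BJ)/def2-SVP in the gas phase, for geometries and harmonic frequencies too; both reaction energies are taken between the minima at the two ends of the path, the reactant side's energy being taken off the product side's; the class is one in which one molecule becomes another. This step's reaction energy: -20.3 kcal/mol in electronic energy, -18.3 kcal/mol with zero-point energy; the correction is +2.0 kcal/mol. Every vibration keeps some energy even at absolute zero, its zero-point energy; no molecule is gained or lost here, so the correction reflects stiffer or softer vibrations, not more or fewer of them. Taking every class together, over 550 computed steps in which one molecule becomes another, none larger than 23 non-hydrogen atoms, around a median of +0.3 kcal/mol, four in five of the corrections lie from -1.0 kcal/mol to +2.1 kcal/mol; for any such step of a class not counted here the electronic reaction energy stands as the estimate; margin 1.8 kcal/mol. Within the class, over 38 counted steps, the correction has its median at +2.0 kcal/mol; +2.0 kcal/mol to +2.2 kcal/mol holds four of five; this step lies at the lower end of that range. The reaction energy with zero-point energy of a further step of this class is estimated by its electronic reaction energy plus 2.0 kcal/mol, the margin being 0.2 kcal/mol (how far that range reaches from its median); it is the correction's spread that the margin measures: how accurate the reaction energy is at this level is another matter. This step by the coarser rule: -20.3 kcal/mol unchanged, against -18.3 kcal/mol from the calculation, a gap of 2.0 kcal/mol, outside that rule's margin of 1.8 kcal/mol. The class's rule on this step: -20.3 kcal/mol plus 2.0 kcal/mol gives -18.3 kcal/mol, which is the computed value to the tenth; here the class's rule comes nearer.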